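Let us look at what stands on the board. We have the azide `CC(C)[N:2]=[N+:1]=[N-:8]`, where N2 carries the isopropyl group, N1 sits in the middle and N8 is the bare terminal nitrogen. Its partner is the alkyne `COC[C:5]#[CH:7]`, where C5 carries the methoxymethyl group and C7 carries a lone hydrogen. Both reacting carbons and both outer nitrogens are open to each other, and two pairings can close a ring.

One pairing is drawn as `CC(C)[N:2]=[N+:1]=[N-:8].COC[C:5]#[CH:7]>>COC[c:5]1[n:8][n:1][n:2](C(C)C)[cH:7]1`. Here N2-C7 forms and N8-C5 forms, and we call this the substituted carbon at terminal nitrogen path. The other pairing is drawn as `CC(C)[N:2]=[N+:1]=[N-:8].COC[C:5]#[CH:7]>>COC[c:5]1[n:2](C(C)C)[n:1][n:8][cH:7]1`. Here N2-C5 forms and N8-C7 forms, and we call this the substituted carbon at substituted nitrogen path. Both products have a ring of five atoms, and the two rivals differ in where the groups stand on it. In `COC[c:5]1[cH:7][n:8][n:1][n:2]1C(C)C` the isopropyl group and the methoxymethyl group sit on neighbouring ring atoms, N2 and C5. In `COC[c:5]1[cH:7][n:2](C(C)C)[n:1][n:8]1` the ring atom C7, with its hydrogen, lies between them.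

What would one expect from these drawings alone? The forecaster reasoned that the two transition states should be close in energy. The forecaster expected a penalty on the path that joins C5 to N2, with the branched isopropyl group held close to the carbon that N2 is bonding to. It reasoned that the other path would avoid this penalty, with the isopropyl group next to C7 and its lone hydrogen. The forecaster also reasoned that the methoxymethyl group would steer N8 toward C5. The forecaster expected that the substituted carbon at terminal nitrogen path would have the lower barrier, and that a gap of a size it named would separate the two.

We need one convention for the energies on this board: unless the sentence names something else, read every energy as electronic energy at ωB97M-V/def2-TZVP on geometries from B3LYP-D3(BJ)/def2-SVP in the gas phase and every barrier as measured from the separated molecules. The blind forecast that the substituted carbon at terminal nitrogen path would have the lower barrier does not hold: the barrier in electronic energy above the separated molecules at ωB97M-V/def2-TZVP//B3LYP-D3(BJ)/def2-SVP in the gas phase on the substituted carbon at terminal nitrogen path, 18.2 kcal/mol, is higher than that on the substituted carbon at substituted nitrogen path, 17.1 kcal/mol. Now the size of the gap: the blind forecast of 1.3 kcal/mol for the gap by which the substituted carbon at terminal nitrogen path would lie below the other, both barriers taken in electronic energy above the separated molecules at ωB97M-V/def2-TZVP//B3LYP-D3(BJ)/def2-SVP in the gas phase, came out 2.4 kcal/mol too large. In the calculation, the barrier in electronic energy above the separated molecules at ωB97M-V/def2-TZVP//B3LYP-D3(BJ)/def2-SVP in the gas phase of the substituted carbon at substituted nitrogen path lies 1.1 kcal/mol below that of the substituted carbon at terminal nitrogen path. The substituted carbon at substituted nitrogen path is favoured over the substituted carbon at terminal nitrogen path, of the paths computed.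

Let us walk each path to its saddle point, where the reacting atoms form a ring of five atoms. A word on terms for what comes next: by bond order is meant the Wiberg bond order in the IAO basis, by charge the IAO charge, at B3LYP-D3(BJ)/def2-SVP. One saddle point shows lengths of 2.16 Å for N2-C7 and 2.22 Å for N8-C5 at the transition state of the substituted carbon at terminal nitrogen path. At the transition state of the substituted carbon at terminal nitrogen path, N2-C7 and N8-C5 are about equally far along. Its rival shows lengths of 2.20 Å for N2-C5 and 2.15 Å for N8-C7 at the transition state of the substituted carbon at substituted nitrogen path. At the transition state of the substituted carbon at substituted nitrogen path, N8-C7 and N2-C5 are about equally far along. As for the position along the path, the transition state is early in both paths.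

Now the azide ends, where the two paths are about the same in the charge on N2 and the charge on N8, all at the transition state. Then we turn to the alkyne carbons. One saddle point carries a charge of -0.21 e on C7 at the transition state of the substituted carbon at terminal nitrogen path and a charge of -0.07 e on C5. The rival carries a charge of -0.22 e on C7 at the transition state of the substituted carbon at substituted nitrogen path and a charge of -0.04 e on C5.

Next come the two products, where the reaction energy in electronic energy between the separate, relaxed molecules of the two sides at ωB97M-V/def2-TZVP//B3LYP-D3(BJ)/def2-SVP in the gas phase on the substituted carbon at terminal nitrogen path, -76.3 kcal/mol, and that on the substituted carbon at substituted nitrogen path, -77.1 kcal/mol, are about the same. A further comparison stands on the board: the barrier in electronic energy above the separated molecules at B3LYP-D3(BJ)/def2-SVP in the gas phase on the substituted carbon at substituted nitrogen path, 10.2 kcal/mol, is lower than that on the substituted carbon at terminal nitrogen path, 12.5 kcal/mol.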